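The forecaster thought first of a ring closure between a four-carbon chain and a two-atom partner. The drawn structures allow that reading. In `CN(C)/[CH:7]=[CH:1]/[CH:5]=[CH2:3].C[N:9]=[O:8]>>CN(C)[C@H:7]1[CH:1]=[CH:5][CH2:3][N:9](C)[O:8]1` the chain runs C7, C1, C5, C3, with a dimethylamino group on C7, and the other molecule is a nitrogen-oxygen double bond with a methyl group on N9. In the product a six-membered ring has closed. C3-N9 forms and C7-O8 forms, C3-C5 drops to a single bond, C1-C7 drops to a single bond, N9-O8 drops to a single bond, and C5-C1 rises to a double bond. For naming, partner A is `[CH2:3]=[CH:5]/[CH:1]=[CH:7]/N(C)C`, which bears C1, C3, C5 and C7, and partner B is `C[N:9]=[O:8]`, which bears O8 and N9.

From there the forecaster reasoned that the lone pair of the amino nitrogen would push electron density down the chain. It thought that this should make the far end, C3, the carbon most ready to attack. The forecaster judged the nitrogen-oxygen unit to be a strong electron taker, and it thought the nitrogen would be the end that accepts the attack since oxygen would hold the negative charge of that bond. A pairing this polarised should give a lopsided saddle point, the forecaster argued, with the carbon-nitrogen contact expected to be tight and the carbon-oxygen contact expected to be much longer. The forecaster reasoned that charge passing from the chain to its partner should stabilise the saddle point, so the barrier should be low. It thought also that a ring with one contact still open should place the transition state early on the path.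

Now to what the calculation holds. The reacting atoms form a ring of six at the saddle point, in the exo arrangement, and the structure has a single imaginary frequency of 370i cm-1. The carbon-nitrogen contact comes first in this reading: the optimised structure has C3-N9 at 1.95 Å at the transition state. On that distance, the forecast of 2.05 Å for C3-N9 was 0.10 Å too long, which counts as a hit. For scale, the finished ring has C3-N9 at 1.46 Å at the product end of the path.

The other contact is the one next to the amino group. Here the saddle point shows C7-O8 at 2.31 Å at the transition state. The forecast of 2.65 Å for C7-O8 was 0.34 Å too long. In the finished ring one finds C7-O8 at 1.45 Å at the product end of the path.

Lengths are one way to see how the two contacts stand; bond orders are another. A word on conventions: the charges are IAO charges and the bond orders are of Wiberg's kind, in the IAO basis, at B3LYP-D3(BJ)/def2-SVP. By that count, the bond order of C7-O8 at the transition state, 0.21, is smaller than that of C3-N9, 0.50. The motion along the imaginary mode can be split between the two contacts, and C3-N9 makes up 91% of the stretching of the two forming bonds in the imaginary mode. Inside the chain, the calculation gives C3-C5 with a bond order of 1.36 at the transition state, C5-C1 with a bond order of 1.44 and C1-C7 with a bond order of 1.36. The two-atom partner has N9-O8 with a bond order of 1.44. As for electrons moving between the molecules, partner A has given up 0.30 e of charge at the transition state.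

How far along is the whole event at this point? Counted over both contacts, the two forming bonds have made 36% of their change in bond order on average at the transition state. Regarding the place of the saddle point on the path, the blind forecast that the transition state would be early holds: the saddle point is early.

That leaves the energies, and these need their convention too: energies are given in electronic energy at PBE0-D3(BJ)/def2-SVP//B3LYP-D3(BJ)/def2-SVP in the gas phase, unless something else is named, and a barrier is counted from the separated molecules. What does it cost to bend each molecule into shape, and what comes back when they meet? The bookkeeping is this: the 20.9 kcal/mol of electronic energy to distort partner A, the 4.6 kcal/mol of electronic energy to distort partner B and the electronic interaction energy of -19.1 kcal/mol between them add up to the barrier of 6.4 kcal/mol in electronic energy above the separated molecules at B3LYP-D3(BJ)/def2-SVP in the gas phase. At the product side, the ring closure has a reaction energy in electronic energy between the separate, relaxed molecules of the two sides at PBE0-D3(BJ)/def2-SVP//B3LYP-D3(BJ)/def2-SVP in the gas phase that comes to -39.7 kcal/mol. For the climb itself, the computed path shows a barrier in electronic energy above the separated molecules at PBE0-D3(BJ)/def2-SVP//B3LYP-D3(BJ)/def2-SVP in the gas phase that comes to 6.2 kcal/mol. Concerning that height, the blind forecast of 6.5 kcal/mol for the barrier in electronic energy above the separated molecules at PBE0-D3(BJ)/def2-SVP//B3LYP-D3(BJ)/def2-SVP in the gas phase was 0.3 kcal/mol too high, which counts as a hit. With the geometries unchanged, a better level, ωB97M-V/def2-TZVP, gives this step a barrier of 15.9 kcal/mol. For steps of this kind ωB97M-V/def2-TZVP puts the reaction energy about 7 kcal/mol higher than PBE0-D3(BJ)/def2-SVP does, which would make it about -33 kcal/mol for this step.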